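`CO/[CH:6]=[CH:2]/[O:1][CH2:9]/[CH:4]=[CH:3]\C>>CO[C@H:6]([C@@H:3](C)[CH:4]=[CH2:9])[CH:2]=[O:1]`

`C[Si](C)(C)/[CH:6]=[CH:2]/[O:1][CH2:9]/[CH:4]=[CH:3]\C>>C[Si](C)(C)[C@@H:6]([C@H:3](C)[CH:4]=[CH2:9])[CH:2]=[O:1]`

Read from left to right, both reactions drawn here are of one class: each is a Claisen-type [3,3]-sigmatropic rearrangement of an allyl vinyl or allyl aryl ether, sulfide or amine.

The methoxy member and the trimethylsilyl member share the same chain of six reacting atoms: C6, C2, O1, C9, C4 and C3. Each starting molecule is an ether. Oxygen O1 is bonded on one side to a vinyl unit, with a double bond between C2 and C6, and on the other side to an allyl unit, in which the methylene carbon C9 is bonded to C4 and a double bond joins C4 and C3. C3 carries a methyl group in both members.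

The same bonds change in both reactions. The new carbon-carbon bond C6-C3 forms, and O1-C9 breaks. In the same step C2-O1 rises to a double bond, C9-C4 rises to a double bond, and C6-C2 and C4-C3 each drop to a single bond.

The one group changed stands on C6, the atom that gains the new bond: a methoxy group in the methoxy member, a trimethylsilyl group in the trimethylsilyl member.

Each product is an aldehyde with C2 as its carbonyl carbon. C6 is bonded to C2 and still carries the changed group, and C3 carries the methyl group and a terminal vinyl group made of C4 and C9.

Each structure is the one optimised at B3LYP-D3(BJ)/def2-SVP, whatever the level of its energy; the kind of energy and the medium stay the same throughout: electronic energy, in the gas phase; a barrier means, for both members, the height above the reactant at its lowest located minimum; no lower barrier is named where the two lie within 1.0 kcal/mol. Each member's transition state is a boat; the chair paths are not compared here.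

At B3LYP/def2-SVP the calculation gives 31.6 kcal/mol for the methoxy member and 36.8 kcal/mol for the trimethylsilyl member: the two lie 5.2 kcal/mol apart, and the methoxy member has the lower barrier.

The methoxy member comes to a barrier of 27.5 kcal/mol at B3LYP-D3(BJ)/def2-SVP, the trimethylsilyl member to one of 32.1 kcal/mol, a gap of 4.6 kcal/mol with the methoxy member as the lower.

With the change of level the methoxy member's barrier moves by -4.1 kcal/mol and the trimethylsilyl member's by -4.7 kcal/mol; the gap between the two, counted as the trimethylsilyl member's barrier less the methoxy member's, changes from +5.2 kcal/mol to +4.6 kcal/mol, by 0.6 kcal/mol.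

Across 1,500 counted pairs of 1,538 reactions in this class, a gap moves by 0.5 kcal/mol in the median where a barrier moves by 3.3 kcal/mol (sizes alone), and by 1.0 kcal/mol or less in eight pairs of ten; where the gap is called at B3LYP/def2-SVP, in 877 pairs, the order holds at B3LYP-D3(BJ)/def2-SVP in 732, turns in none and is too close to call in 145; the count takes in this pair too.

Should a further pair of this class come up, the gap at B3LYP-D3(BJ)/def2-SVP is usually found within 1.0 kcal/mol of the gap at B3LYP/def2-SVP; against a gap's 0.5 kcal/mol, a barrier's own median move is 3.3 kcal/mol: twice as much or more; the 1.0 kcal/mol comes from the spread of the gaps' moves and says nothing of the error of either level.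

Here the gap moves by 0.6 kcal/mol, which is within the allowance of 1.0 kcal/mol; the pair's order holds: the methoxy member has the lower barrier at B3LYP/def2-SVP and at B3LYP-D3(BJ)/def2-SVP.

How often such an estimate holds was counted on some computed cases of the class; for further cases it may hold less often.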